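The bonds at stake in `C[N-:9][N+:1]#[C:8]c1ccc(F)cc1.CS(=O)(=O)[C:6]#[N:5]>>CS(=O)(=O)[c:6]1[n:9](C)[n:1][c:8](-c2ccc(F)cc2)[n:5]1` are C8-N5 and N9-C6, and both of them form; the drawing marks no bond as broken outright. C8-N1 and N5-C6 are drawn as triple bonds on the left and stand inside a ring on the right. As drawn, from left to right, this step is a 1,3-dipolar cycloaddition of a nitrile imine to a cyano group. Partner A is `C[N-:9][N+:1]#[C:8]c1ccc(F)cc1`, which bears N1, C8 and N9, and partner B is `CS(=O)(=O)[C:6]#[N:5]`, which bears N5 and C6.

In partner A, C8 carries a fluorophenyl ring and N9 a methyl group. In partner B, C6 carries a methylsulfonyl group and N5 carries no substituent. The ring that results has five members, with the sulfonyl group and the methyl group on neighbouring atoms.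

The drawing leaves several matters open. How far apart are the reacting atoms at the saddle point, and how much of each new bond exists there? Which partner gives up charge on the way? What does it cost to bend each partner into shape, how high is the climb, and where does the step end?

Take the distances. In the optimised structure, C8-N5 at the transition state, 2.52 Å, is longer than N9-C6, 2.14 Å. The ring closes with a C8-N5 distance of 1.37 Å at the product end of the path and an N9-C6 distance of 1.35 Å.

Bond orders describe the same structure in another way. The charges are IAO charges and the bond orders are of Wiberg's kind, in the IAO basis, at B3LYP-D3(BJ)/def2-SVP. The bond order of C8-N5 at the transition state, 0.13, is smaller than that of N9-C6, 0.26. The two bonds drawn as triple stand at a C8-N1 bond order of 2.17 at the transition state and an N5-C6 bond order of 2.64. Over the whole path, C8-N5 has made 9% of its change in bond order, and N9-C6 has made 17% of its change in bond order. The two forming bonds have made 13% of their change in bond order on average, and the saddle point is early.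

Now the question of charge. In the calculation, partner A has given up 0.22 e of charge at the transition state, and partner B has taken up 0.22 e of charge at the transition state.

Energies come next, and they need a convention: the level is ωB97X-D/def2-TZVP//B3LYP-D3(BJ)/def2-SVP in the gas phase, the energies are given in free energy (low modes after Grimme, 1 atm) and a barrier is counted from the complex of the two partners, unless something else is named. Turning to the cost of bending, the electronic distortion energy of partner A at B3LYP-D3(BJ)/def2-SVP in the gas phase, 8.8 kcal/mol, is larger than that of partner B, 4.9 kcal/mol. The same geometry carries an electronic interaction energy of -23.2 kcal/mol between the two distorted partners at the transition state at B3LYP-D3(BJ)/def2-SVP in the gas phase.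

How high, then, is the saddle point? The computed climb is a barrier of 5.1 kcal/mol above the complex of the two partners, in free energy (low modes after Grimme, 1 atm) at ωB97X-D/def2-TZVP//B3LYP-D3(BJ)/def2-SVP in the gas phase. The path closes with a -86.6 kcal/mol reaction energy between the minima at the two ends of the path, in free energy (low modes after Grimme, 1 atm) at ωB97X-D/def2-TZVP//B3LYP-D3(BJ)/def2-SVP in the gas phase.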